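The bonds to be made and broken, named by their atom labels, are read from the drawn reaction `C[C:4](=[O:1])/[CH:2]=[C:9](/C(F)F)[CH3:6]>>C/[C:4]([OH:1])=[CH:2]/[C:9](C(F)F)=[CH2:6]`. The step drawn here, read from left to right, is a [1,5] sigmatropic shift of hydrogen from a methyl group, cis to the carbonyl group, to the oxygen of an enone or enal, giving a dienol. The reactant is the enone `C[C:4](=[O:1])/[CH:2]=[C:9](\[CH3:6])C(F)F`, in which the carbonyl carbon C4 carries O1 and C2 is double-bonded to C9. The product is the dienol `[CH2:6]=[C:9](/[CH:2]=[C:4](/C)[OH:1])C(F)F`, with a hydroxyl group on C4 and a methylene end at C6. The atoms O1, C4, C2, C9 and C6 make up an open chain of five heavy atoms, with H6 on C6 on the left of the arrow and on O1 on the right. H6-O1 is the new bond, and H6-C6 is lost. C4-O1 drops to a single bond, and C2-C4 rises to a double bond. C9-C2 drops to a single bond, and C6-C9 rises to a double bond. C9 bears a difluoromethyl group and C4 a methyl group. A single level serves throughout, B3LYP-D3(BJ)/def2-SVP in the gas phase, for geometries and harmonic frequencies too; for both reaction energies the reactant side's energy is taken off the product side's: a difference between the reactant and the product, each at its lowest located minimum; throughout this class one molecule becomes another; each species counts as an ideal gas at 1 atm, 298.15 K. For this step the calculation gives a reaction energy of 10.6 kcal/mol in electronic energy and of 12.2 kcal/mol in free energy: its correction is +1.6 kcal/mol. +1.2 kcal/mol is the entropy term by itself: with the count of molecules unchanged, translation carries over and rotation nearly so; the remaining +0.4 kcal/mol of the correction comes from zero-point energy and thermal enthalpy. Over 14,077 computed steps of every class in which one molecule becomes another (up to 26 non-hydrogen atoms), the middle one of the corrections is 0.0 kcal/mol; four in five stay between -1.7 kcal/mol and +2.8 kcal/mol; where no class is known, nothing is added to the electronic reaction energy; keep a margin of 2.8 kcal/mol. Counting this class alone, 153 steps give a median correction of +1.3 kcal/mol, four in five between +0.9 kcal/mol and +1.9 kcal/mol; this step lies inside that range. The reaction energy in free energy of a further step of this class is estimated by its electronic reaction energy plus 1.3 kcal/mol, the margin being 0.6 kcal/mol, that range's farthest reach from its median; the margins told here describe the correction's spread, not the reaction energy's accuracy. Worked on this step, the rule by the count of molecules keeps 10.6 kcal/mol; computed: 12.2 kcal/mol; 1.6 kcal/mol apart, inside the count's margin of 2.8 kcal/mol. With the class's median instead, 10.6 kcal/mol plus 1.3 kcal/mol makes 11.9 kcal/mol, 0.3 kcal/mol away from the computed 12.2 kcal/mol, inside the class's margin of 0.6 kcal/mol; the nearer estimate is the class's.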